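Start with what sits on the reacting atoms in `C=CC[N:5]=[N+:6]=[N-:3].N#C[C:7](C#N)=[CH2:1]>>C=CC[N:5]1[N:6]=[N:3][C:7](C#N)(C#N)[CH2:1]1`. N5 carries the allyl group. N3 is the bare terminal nitrogen of the azide, and N6 stands between them. On the other partner, C7 carries two cyano groups, while C1 is a methylene end with two hydrogens. What changes across the arrow? N5-C1 forms, N3-C7 forms, and C1-C7 and N5-N6 each drop to a single bond. The product has a five-membered ring. The step drawn here, read from left to right, is a 1,3-dipolar cycloaddition of an azide to an alkene.

So what would you expect from these groups before any calculation? The forecaster reasoned that an azide adding to a plain alkene would be sluggish. It reasoned that the two cyano groups would lower the alkene orbitals and narrow the frontier gap, so the barrier should fall below that for a plain alkene. And the energy of the whole step? The forecaster argued that exchanging a pi bond from each partner for two sigma bonds would be strongly exothermic. It expected the new ring and the lost azide cumulation to offset part of that.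

Now you need a common measure. The setting, unless another is named: electronic energy, ωB97M-V/def2-TZVP//B3LYP-D3(BJ)/def2-SVP, the gas phase, with a barrier measured from the separated molecules. How high is the climb? The calculation gives a barrier of 12.2 kcal/mol above the separated molecules, in electronic energy at ωB97M-V/def2-TZVP//B3LYP-D3(BJ)/def2-SVP in the gas phase. The blind forecast of 15.0 kcal/mol for the barrier in electronic energy above the separated molecules at ωB97M-V/def2-TZVP//B3LYP-D3(BJ)/def2-SVP in the gas phase proved 2.8 kcal/mol too high.

What happens when you change the method? Keeping the structures of the saddle point and of the minima on both sides as B3LYP-D3(BJ)/def2-SVP gave them, the barrier in electronic energy above the separated molecules in the gas phase is 6.6 kcal/mol at B3LYP-D3(BJ)/def2-SVP, 13.1 kcal/mol at M06-2X/def2-TZVP, 13.7 kcal/mol at ωB97X-D/def2-TZVP and 12.2 kcal/mol at ωB97M-V/def2-TZVP. How large is each move away from the level that made the geometries? From B3LYP-D3(BJ)/def2-SVP to M06-2X/def2-TZVP//B3LYP-D3(BJ)/def2-SVP the barrier, counted from the separated molecules, rises by 6.5 kcal/mol; both barriers are in electronic energy in the gas phase. Next, from B3LYP-D3(BJ)/def2-SVP to ωB97X-D/def2-TZVP//B3LYP-D3(BJ)/def2-SVP the barrier, counted from the separated molecules, rises by 7.1 kcal/mol; both barriers are in electronic energy in the gas phase.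

Where does the step lead, then? The step ends with a -18.7 kcal/mol reaction energy between the minima at the two ends of the path, in electronic energy at ωB97M-V/def2-TZVP//B3LYP-D3(BJ)/def2-SVP in the gas phase. It also shows a -13.1 kcal/mol reaction energy between the minima at the two ends of the path, in electronic energy at B3LYP-D3(BJ)/def2-SVP in the gas phase. The calculation adds a -23.2 kcal/mol reaction energy between the separate, relaxed molecules of the two sides, in electronic energy at ωB97M-V/def2-TZVP//B3LYP-D3(BJ)/def2-SVP in the gas phase. The blind forecast of -26.0 kcal/mol for the reaction energy in electronic energy between the separate, relaxed molecules of the two sides at ωB97M-V/def2-TZVP//B3LYP-D3(BJ)/def2-SVP in the gas phase proved 2.8 kcal/mol too low.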